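I have one pair of starting structures and two ways to join them. One molecule is `CC(C)(C)OC(=O)[CH:8]=[N+:6]=[N-:5]`: the tert-butyl ester group sits on C8, and C8, N6 and N5 form a chain of three atoms. Its two ends, C8 and N5, are the atoms that take new bonds. The other molecule is `FC(F)(F)C[C:3]#[CH:4]`: C3 and C4 are the triple-bonded carbons, C3 carries the side chain with the trifluoromethyl group, and C4 carries a hydrogen.

The fork is a matter of pairing. Two chain ends meet two alkyne carbons, and there are two ways to match them. One path pairs C8 with C3 and N5 with C4: `CC(C)(C)OC(=O)[CH:8]=[N+:6]=[N-:5].FC(F)(F)C[C:3]#[CH:4]>>CC(C)(C)OC(=O)[C@H:8]1[N:6]=[N:5][CH:4]=[C:3]1CC(F)(F)F`. Its name is the substituted carbon at carbon path, for C3 ends up bonded to C8. The other path pairs C8 with C4 and N5 with C3: `CC(C)(C)OC(=O)[CH:8]=[N+:6]=[N-:5].FC(F)(F)C[C:3]#[CH:4]>>CC(C)(C)OC(=O)[C@H:8]1[N:6]=[N:5][C:3](CC(F)(F)F)=[CH:4]1`. Its name is the substituted carbon at nitrogen path, for C3 ends up bonded to N5.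

Each path forms two bonds and closes a ring of five atoms. The products are `CC(C)(C)OC(=O)[C@H:8]1[N:6]=[N:5][CH:4]=[C:3]1CC(F)(F)F` and `CC(C)(C)OC(=O)[C@@H:8]1[CH:4]=[C:3](CC(F)(F)F)[N:5]=[N:6]1`. In each drawn product, N6 and N5 share a double bond, C3 and C4 share a double bond, and C8 is a ring carbon holding the ester group and a hydrogen.

So I have my questions. How far have the new bonds come at each transition state? How high is each barrier above the common starting point? Does the calculation separate the two paths?

I need a measure of bond progress before I follow anything. By bond order is meant the Wiberg bond order in the IAO basis, by charge the IAO charge, at B3LYP-D3(BJ)/def2-SVP.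

I take the pairing of C8 with C3 now. Its transition state has the reacting atoms in a ring of five atoms, and the ester carbonyl group is s-trans to the reacting C8-N6 double bond. C8-C3 has covered 29% of the way to its product bond order at the transition state of the substituted carbon at carbon path, and N5-C4 has covered 28% of the way to its product bond order.

I cross to the other pairing, with C8-C4 and N5-C3 as its new bonds. Its transition state also has a ring of five reacting atoms, and the ester carbonyl group is also s-trans to the C8-N6 double bond. C8-C4 has covered 31% of the way to its product bond order at the transition state of the substituted carbon at nitrogen path, and N5-C3 has covered 26% of the way to its product bond order.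

Both paths start from the same two separated molecules, and I can now ask for the height of each saddle point. What follows is electronic energy at ωB97M-V/def2-TZVP on geometries from B3LYP-D3(BJ)/def2-SVP in the gas phase, with each barrier counted from the separated molecules, wherever nothing else is named. The barrier in electronic energy above the separated molecules at ωB97M-V/def2-TZVP//B3LYP-D3(BJ)/def2-SVP in the gas phase on the substituted carbon at carbon path, 17.6 kcal/mol, and that on the substituted carbon at nitrogen path, 17.7 kcal/mol, are about the same. I want the gap itself next. The barrier in electronic energy above the separated molecules at ωB97M-V/def2-TZVP//B3LYP-D3(BJ)/def2-SVP in the gas phase of the substituted carbon at nitrogen path and that of the substituted carbon at carbon path lie 0.1 kcal/mol apart, which counts as about the same. Can I name one path for this pair? The substituted carbon at carbon path and the substituted carbon at nitrogen path lie too close to name a winner.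

Now I look at the saddle points themselves, one question at a time. How even is the bond making on the substituted carbon at carbon path? At the transition state of the substituted carbon at carbon path, C8-C3 and N5-C4 are about equally far along. Where do the saddle points stand along their paths? The transition state is early in both paths.

Where does the charge sit on the alkyne carbons? The pair carries -0.06 e on C3 at the transition state of the substituted carbon at carbon path and -0.22 e on C4. On the rival path, the pair shows -0.21 e on C4 at the transition state of the substituted carbon at nitrogen path and -0.07 e on C3. Then I check the chain atoms. The two paths are about the same in the charge on C8 and the charge on N5, all at the transition state.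

Now the drawn products, which differ in where C3 sits in the ring. The reaction energy in electronic energy between the separate, relaxed molecules of the two sides at ωB97M-V/def2-TZVP//B3LYP-D3(BJ)/def2-SVP in the gas phase on the substituted carbon at carbon path, -50.7 kcal/mol, and that on the substituted carbon at nitrogen path, -49.7 kcal/mol, are about the same. I return to the two barriers again, and the barrier in electronic energy above the separated molecules at B3LYP-D3(BJ)/def2-SVP in the gas phase on the substituted carbon at carbon path, 12.4 kcal/mol, and that on the substituted carbon at nitrogen path, 13.1 kcal/mol, are about the same.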